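How can one saddle point have several barriers, and which one do I quote?

Let us begin with the bonds, in the reaction as drawn: `CC(C)C[C-:6]([CH:7]=[CH2:8])[N+:9]#[C:4]C>>CC(C)C[C:6]1=[CH:7][CH2:8][C:4](C)=[N:9]1`. C4-C8 is the new bond. C6-C7 rises to a double bond, C7-C8 drops to a single bond, and C4-N9 drops from a triple to a double bond. The reactant carries a formal minus charge on C6 and a formal plus charge on N9, and the product carries neither. The product holds a five-membered ring with one nitrogen in it.

The step drawn here, read from left to right, is a 1,5-electrocyclisation of a C-vinyl nitrile ylide.

Now your question can be put in parts. How high is the climb from the reactant to the saddle point? How far does that figure move when the kind of energy changes, and how far when the level changes?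

The level is ωB97M-V/def2-TZVP//B3LYP-D3(BJ)/def2-SVP in the gas phase and the energies are given in electronic energy, unless something else is named; a barrier is counted from the reactant at its lowest located minimum. Counted that way, the step has a 10.0 kcal/mol barrier in electronic energy above the reactant at its lowest located minimum at ωB97M-V/def2-TZVP//B3LYP-D3(BJ)/def2-SVP in the gas phase.

From here on the saddle point stays put, and each new number counts its height another way. We start from the bare electronic energy and take the kinds of energy in turn. Zero-point energy comes next: the step has a 9.3 kcal/mol barrier in electronic energy with zero-point energy above the reactant at its lowest located minimum at ωB97M-V/def2-TZVP//B3LYP-D3(BJ)/def2-SVP in the gas phase, and going from electronic energy to electronic energy with zero-point energy at B3LYP-D3(BJ)/def2-SVP in the gas phase moves the barrier, counted from the reactant at its lowest located minimum, by 0.7 kcal/mol, which counts as about the same. Enthalpy gives an 8.7 kcal/mol barrier in enthalpy above the reactant at its lowest located minimum at ωB97M-V/def2-TZVP//B3LYP-D3(BJ)/def2-SVP in the gas phase, and going from electronic energy to enthalpy at B3LYP-D3(BJ)/def2-SVP in the gas phase lowers the barrier, counted from the reactant at its lowest located minimum, by 1.3 kcal/mol. Free energy gives a 10.0 kcal/mol barrier in free energy (harmonic, 1 atm) above the reactant at its lowest located minimum at ωB97M-V/def2-TZVP//B3LYP-D3(BJ)/def2-SVP in the gas phase, and going from electronic energy to free energy (harmonic, 1 atm) at B3LYP-D3(BJ)/def2-SVP in the gas phase moves the barrier, counted from the reactant at its lowest located minimum, by 0.0 kcal/mol, which counts as about the same.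

The treatment of low modes after Grimme gives each vibration an entropy between that of a harmonic oscillator and that of a free rotor, nearer the rotor the softer the vibration, while zero-point energy and enthalpy stay harmonic. Treated this way, the step has a 10.0 kcal/mol barrier in free energy (low modes after Grimme, 1 atm) above the reactant at its lowest located minimum at ωB97M-V/def2-TZVP//B3LYP-D3(BJ)/def2-SVP in the gas phase, and going from electronic energy to free energy (low modes after Grimme, 1 atm) at B3LYP-D3(BJ)/def2-SVP in the gas phase moves the barrier, counted from the reactant at its lowest located minimum, by 0.0 kcal/mol, which counts as about the same.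

Now change the standard state. The harmonic treatment gives a 10.0 kcal/mol barrier in free energy (harmonic, 1 M) above the reactant at its lowest located minimum at ωB97M-V/def2-TZVP//B3LYP-D3(BJ)/def2-SVP in the gas phase, and going from electronic energy to free energy (harmonic, 1 M) at B3LYP-D3(BJ)/def2-SVP in the gas phase moves the barrier, counted from the reactant at its lowest located minimum, by 0.0 kcal/mol, which counts as about the same. The low-mode treatment gives a 10.0 kcal/mol barrier in free energy (low modes after Grimme, 1 M) above the reactant at its lowest located minimum at ωB97M-V/def2-TZVP//B3LYP-D3(BJ)/def2-SVP in the gas phase, and going from electronic energy to free energy (low modes after Grimme, 1 M) at B3LYP-D3(BJ)/def2-SVP in the gas phase moves the barrier, counted from the reactant at its lowest located minimum, by 0.0 kcal/mol, which counts as about the same.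

What about the level? Keep the geometries and recount the energies. With the saddle point and the minima on both sides kept as optimised at B3LYP-D3(BJ)/def2-SVP, the barrier in electronic energy above the reactant at its lowest located minimum in the gas phase comes to 13.0 kcal/mol at B3LYP-D3(BJ)/def2-SVP, 11.9 kcal/mol at B3LYP-D3(BJ)/6-31G(d), 12.6 kcal/mol at M06-2X/6-31G(d), 11.6 kcal/mol at ωB97X-D/6-311+G(d,p) and 10.0 kcal/mol at ωB97M-V/def2-TZVP.

Three of these levels can also be read as shifts from the level of the geometry. Going from B3LYP-D3(BJ)/def2-SVP to B3LYP-D3(BJ)/6-31G(d)//B3LYP-D3(BJ)/def2-SVP, in electronic energy in the gas phase, lowers the barrier, counted from the reactant at its lowest located minimum, by 1.1 kcal/mol. Next, going from B3LYP-D3(BJ)/def2-SVP to M06-2X/6-31G(d)//B3LYP-D3(BJ)/def2-SVP, in electronic energy in the gas phase, moves the barrier, counted from the reactant at its lowest located minimum, by 0.4 kcal/mol, which counts as about the same. Then, going from B3LYP-D3(BJ)/def2-SVP to ωB97X-D/6-311+G(d,p)//B3LYP-D3(BJ)/def2-SVP, in electronic energy in the gas phase, lowers the barrier, counted from the reactant at its lowest located minimum, by 1.4 kcal/mol.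

Where does the step lead?

The path ends with a reaction energy of -42.9 kcal/mol in electronic energy between the minima at the two ends of the path at B3LYP-D3(BJ)/def2-SVP in the gas phase.

It also has a reaction energy of -51.7 kcal/mol in electronic energy between the minima at the two ends of the path at ωB97M-V/def2-TZVP//B3LYP-D3(BJ)/def2-SVP in the gas phase.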